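`Fc1ccc([C:9]#[N+:7][CH2-:4])cc1.C1CC1[N:5]=[CH2:8]`

A para-fluorophenyl group sits on C9 and a cyclopropyl group sits on N5 in the reaction `Fc1ccc([C:9]#[N+:7][CH2-:4])cc1.C1CC1[N:5]=[CH2:8]>>Fc1ccc([C:9]2=[N:7][CH2:4][N:5](C3CC3)[CH2:8]2)cc1`. The step drawn here, read from left to right, is a 1,3-dipolar cycloaddition of a nitrile ylide to an imine. The ylide `[CH2-:4][N+:7]#[C:9]c1ccc(F)cc1` is built around a chain of three heavy atoms, C9, N7 and C4. C9 carries the para-fluorophenyl group and a triple bond to N7, N7 bears the formal positive charge, and C4 is a methylene end with the formal negative charge. The imine `[CH2:8]=[N:5]C1CC1` brings two reacting atoms joined by a double bond: C8, a methylene end with two hydrogens, and N5, which is bonded to one carbon of the three-membered cyclopropyl ring. The two molecules join at both ends of the ylide chain. C9-C8 forms between the aryl-bearing carbon and the imine methylene, and C4-N5 forms between the ylide methylene and the imine nitrogen. C8-N5 drops to a single bond, and the carbon-nitrogen triple bond of the ylide becomes a double bond. The product `Fc1ccc([C:9]2=[N:7][CH2:4][N:5](C3CC3)[CH2:8]2)cc1` is neutral at every atom and contains a new five-membered ring made of C9, N7, C4, N5 and C8. In that ring, C9 bears the para-fluorophenyl group, a double bond to N7 and a single bond to C8, while N5 carries three single bonds, to C4, C8 and the cyclopropyl group. Electronic energies in the gas phase, barriers from the separated molecules; both levels on geometries from B3LYP-D3(BJ)/def2-SVP. Between M06-2X/def2-TZVP and ωB97M-V/def2-TZVP this step's barrier moves by -0.4 kcal/mol: from 7.5 kcal/mol to 7.1 kcal/mol. In its class the 31 steps computed alike have a median move of -0.4 kcal/mol; eight of ten are found in the span from -0.6 kcal/mol to -0.1 kcal/mol: this step lies inside that span. For a next step computed alike, put the ωB97M-V/def2-TZVP barrier at the M06-2X/def2-TZVP barrier plus the class's median, allowance 0.3 kcal/mol: of the steps counted, eight of ten or more bear that out. Left as they are, this step's two barriers are 0.4 kcal/mol apart; once the median is added the distance is 0.0 kcal/mol (the sum: 7.1 kcal/mol): within the allowance. The 31 steps counted do not include this step.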